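The part that moves in each of these molecules is a carbonyl group together with the ring nitrogen attached to it. In `C[C@H](NC(=O)CCCc1ccccc1)[C:2]([N:1]1[CH2:3]CC[C@H:4]1C#N)=[O:5]`, compound P, the axis is C2-N1: N1 sits in a pyrrolidine ring between the methylene carbon C3 and C4, which bears a nitrile group, and C2 holds a saturated carbon with a methyl group and an amide nitrogen. In `N[C@@H]1CC[CH2:12][N:7]([C:9](=[O:8])[c:11]2ccc(-c3cn4c(-c5ccc6cnccc6c5)cnc4cn3)c[cH:10]2)[CH2:6]1`, compound Q, the axis is C9-N7: N7 sits in a piperidine ring between the methylene carbons C6 and C12, and C9 holds C11 of a benzene ring, whose far end bears a fused aromatic system with an isoquinoline on it. In each the step is a turn around the carbon-nitrogen bond of a tertiary amide. Alike at both axes are the carbonyl carbon and a ring nitrogen with two ring carbons beside it; the ring, the flanking carbons and the group on the carbonyl carbon differ. OrbMol v2 (a neural network potential) provided both geometries and energies. Each molecule was followed from a first minimum through a transition state to a second minimum. Counting starts at the starting form, with gas-phase electronic energy. The turn in the pyrrolidine amide demands a climb of 17.8 kcal/mol to the saddle point for compound P. Each barrier comes from one starting conformer only. The end of compound P lies at 0.8 kcal/mol against the start, which counts as level. The drawing lets O5 face either flank of N1, one a plain methylene and the other bearing the nitrile. The side of O5 of compound P is held by C4 in the first minimum and by C3 in the second minimum. C2-N1 of compound P goes from 1.36 Å in the first minimum to 1.44 Å at the transition state and to 1.36 Å in the second minimum.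

The turn in the piperidine amide passes a saddle point 12.8 kcal/mol above the start for compound Q. The end of compound Q lies at 0.7 kcal/mol against the start, which counts as level. Both flanks here are methylene carbons, and the amino group sits on the ring carbon bonded to C6. The side of O8 of compound Q is held by C6 in the first minimum and by C12 in the second minimum. Two dihedral readings follow these flanks. At the saddle point the dihedral angle O8-C9-N7-C12 of compound Q comes to 63°; it is about -175° in the first minimum and about 5° in the second minimum. At the saddle point the torsion O8-C9-N7-C6 of compound Q comes to -61°; it is about -10° in the first minimum and about -160° in the second minimum. At the transition state C6 and C12 of compound Q straddle the carbonyl plane and lean toward O8. C9-N7 of compound Q reads 1.43 Å in the transition state, against 1.36 Å in the first minimum and 1.36 Å in the second minimum. The sum of the three bond angles at N7 of compound Q reads about 335° at the saddle point, against 358° in the first minimum and 358° in the second minimum. At the saddle point C9-O8 of compound Q comes to 1.21 Å; it is 1.22 Å in the first minimum and 1.22 Å in the second minimum. C9-C11 of compound Q reads 1.49 Å at the transition state, against 1.50 Å in the first minimum and 1.50 Å in the second minimum. The benzene ring on C9 enters the account here. C9-C11 of compound Q turns as well on the way. The tilt about C9-C11, counted from flat, of compound Q is about 75° in the first minimum, about 0° in the transition structure and about 55° in the second minimum.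

Which axis costs the greater climb? The barrier of compound P is 5.0 kcal/mol higher than that of compound Q. Compound P has the pyrrolidine ring, a nitrile-bearing flank and a saturated carbon on C2, whereas compound Q has the piperidine ring, two methylene flanks and the benzene ring on C9. These are different molecules, so a gap in barrier need not come from the axis alone. As to method, one model supplied every figure above. The potential approximates ωB97M-V/def2-TZVPD. A last remark concerns the route. Each molecule has one located saddle point here, and others may exist.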